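`C/[CH:2]=[CH:3]/[CH-:5][N+:7](c1ccc(C#N)cc1)=[CH2:8]>>C[C@H:2]1[CH2:8][N:7](c2ccc(C#N)cc2)[CH:5]=[CH:3]1`

`CC(C)C[N+:7](=[CH2:8])[CH-:5]/[CH:3]=[CH:2]/C>>CC(C)C[N:7]1[CH2:8][C@H:2](C)[CH:3]=[CH:5]1`

The two reactions shown share their class: either one, taken from left to right as drawn, is a 1,5-electrocyclisation of a C-vinyl azomethine ylide.

Same in both members: the chain C2, C3, C5, N7, C8, with a methyl group on C2. Left-hand side: an open-chain ylide. C8 is a methylene end double-bonded to N7, which carries the formal plus charge; C5 carries the formal minus charge and has a single bond to N7; C3 and C2 share a double bond. Right-hand side: a neutral five-membered ring with one nitrogen. The ring runs N7, C8, C2, C3, C5 and back to N7. New on the right is C8-C2, the bond that closes the ring. No connection between two labelled atoms is gone. N7-C8 drops to a single bond, C3-C2 drops to a single bond, and C5-C3 rises to a double bond.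

The changed group sits on N7. In the 4-cyanophenyl member, N7 is bonded to a benzene ring, with the cyano group on the ring carbon opposite the point of attachment. In the isobutyl member, N7 is bonded to a methylene, which leads to a carbon bearing two methyl groups. On both sides the group stands on N7, an atom whose bonds change, next to C8 and C5; on the right, N7 is the ring nitrogen.

Reactants and products keep their gas-phase structures, and the solvent model is applied to these in a single-point calculation; for both members the reaction energy is taken between the reactant and the product, each at its lowest located minimum, right-hand side less left-hand side; neither the kind of energy nor the level changes: each number is an electronic reaction energy at B3LYP-D3(BJ)/def2-SVP; which member has the lower, that is the more negative, reaction energy is said only for differences above 1.0 kcal/mol.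

The 4-cyanophenyl member's reaction energy in the gas phase amounts to -45.1 kcal/mol, the isobutyl member's to -35.4 kcal/mol; the difference comes to 9.7 kcal/mol, and the lower value belongs to the 4-cyanophenyl member.

In a conductor-like polarizable continuum model of toluene the reaction energy of the 4-cyanophenyl member is -45.8 kcal/mol and that of the isobutyl member -34.6 kcal/mol; the 4-cyanophenyl member's reaction energy is the lower of the two, by 11.2 kcal/mol.

The isobutyl member's reaction energy less the 4-cyanophenyl member's equals the energy of an exchange on paper, in which the isobutyl member's reaction runs forwards and the 4-cyanophenyl member's backwards.

The step from the gas phase to the conductor-like model of toluene changes the reaction energy of the 4-cyanophenyl member by -0.7 kcal/mol and that of the isobutyl member by +0.8 kcal/mol: the difference goes from +9.7 kcal/mol to +11.2 kcal/mol, a change of 1.5 kcal/mol.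

The count for this class covers 154 pairs built from 112 reactions: one reaction energy shifts by 0.8 kcal/mol and a pair's difference by 0.4 kcal/mol (median sizes); in eight pairs out of ten the difference changes by 0.7 kcal/mol at most; ranking is possible in the gas phase for 132 pairs: in the conductor-like model of toluene the ranking comes out the same in 125, opposite in none, too close to call in 7; this pair was itself counted for the class.

If a pair is a new one of this class, the difference in the gas phase serves as the estimate in the conductor-like model of toluene, to within 0.7 kcal/mol eight times out of ten; of the 132 ranked pairs the ranking survives in 125; for a single reaction energy the median shift is 0.8 kcal/mol: at least twice a difference's 0.4 kcal/mol; whether the continuum model is right in itself, these counts do not say.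

For this pair the rule is off by 1.5 kcal/mol, a miss outside the 0.7 kcal/mol that covers eight pairs in ten; and the 4-cyanophenyl member keeps the lower reaction energy from the gas phase to the conductor-like model of toluene.

How often such an estimate holds was counted on some computed cases of the class; for further cases it may hold less often.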